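Start with what sits on the reacting atoms, and keep the drawing in front of you: `C[C:4](/[CH:7]=[N:8]/c1cccc(C(F)(F)F)c1)=[N+:9]=[N-:5]>>C[c:4]1[cH:7][n:8](-c2cccc(C(F)(F)F)c2)[n:5][n:9]1`. What do you see? C4 carries a methyl group and the diazo unit, with N9 bonded to C4 and N5 at the end. C7 carries one hydrogen and links C4 to N8. N8, the imine nitrogen, bears an aryl ring with a trifluoromethyl group in the meta position. As drawn, from left to right, this step is a ring closure of an alpha-diazoimine to a 1,2,3-triazole. Which bond is new? N8-N5 forms. The ring in the product has five members.

What would you expect from these structures alone? The forecaster reasoned that rotation about C7-C4 would bring N8 and N5 close. The forecaster thought the trifluoromethyl group would make the lone pair on N8 a little less nucleophilic. The forecaster judged that the barrier would come mainly from reaching the closing shape and from that mild deactivation. The forecaster argued that the step should run downhill, since a reactive open chain would collapse into an aromatic ring at the cost of the linear diazo group.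

How high is the climb, then? You need a convention here: barriers are counted from the minimum at the reactant end of the path; unless something else is named they are given in electronic energy, in the gas phase, at ωB97M-V/def2-TZVP//B3LYP-D3(BJ)/def2-SVP. The calculation gives a 9.1 kcal/mol barrier in electronic energy above the minimum at the reactant end of the path at ωB97M-V/def2-TZVP//B3LYP-D3(BJ)/def2-SVP in the gas phase. On the height of this climb, the blind forecast of 9.0 kcal/mol for the barrier in electronic energy above the minimum at the reactant end of the path at ωB97M-V/def2-TZVP//B3LYP-D3(BJ)/def2-SVP in the gas phase lies 0.1 kcal/mol under the calculated value and counts as a hit.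

Now, what happens when you change the kind of energy? One step on, you reach an 8.9 kcal/mol barrier in electronic energy with zero-point energy above the minimum at the reactant end of the path at ωB97M-V/def2-TZVP//B3LYP-D3(BJ)/def2-SVP in the gas phase. The next kind brings an 8.3 kcal/mol barrier in enthalpy above the minimum at the reactant end of the path at ωB97M-V/def2-TZVP//B3LYP-D3(BJ)/def2-SVP in the gas phase. What is the free energy of activation? It is the quantity that goes into a rate equation for crossing the saddle point. For this saddle point you get a 10.0 kcal/mol barrier in free energy (harmonic, 1 atm) above the minimum at the reactant end of the path at ωB97M-V/def2-TZVP//B3LYP-D3(BJ)/def2-SVP in the gas phase. Treat the low modes differently and you have a 9.7 kcal/mol barrier in free energy (low modes after Grimme, 1 atm) above the minimum at the reactant end of the path at ωB97M-V/def2-TZVP//B3LYP-D3(BJ)/def2-SVP in the gas phase. And the standard state? Its change brings a 10.0 kcal/mol barrier in free energy (harmonic, 1 M) above the minimum at the reactant end of the path at ωB97M-V/def2-TZVP//B3LYP-D3(BJ)/def2-SVP in the gas phase, and beside it stands a 9.7 kcal/mol barrier in free energy (low modes after Grimme, 1 M) above the minimum at the reactant end of the path at ωB97M-V/def2-TZVP//B3LYP-D3(BJ)/def2-SVP in the gas phase.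

Now keep the geometries and change the method. On the geometries optimised at B3LYP-D3(BJ)/def2-SVP, the saddle point's and those of the minima on both sides, the barrier in electronic energy above the minimum at the reactant end of the path in the gas phase comes to 6.9 kcal/mol at B3LYP-D3(BJ)/def2-SVP, 10.9 kcal/mol at M06-2X/6-311+G(d,p), 7.1 kcal/mol at PBE0-D3(BJ)/def2-SVP, 8.2 kcal/mol at PBE0-D3(BJ)/def2-TZVP and 9.1 kcal/mol at ωB97M-V/def2-TZVP. How far does each one sit from the geometry's own level? In electronic energy in the gas phase, the change from B3LYP-D3(BJ)/def2-SVP to PBE0-D3(BJ)/def2-SVP//B3LYP-D3(BJ)/def2-SVP moves the barrier, counted from the minimum at the reactant end of the path, by 0.2 kcal/mol, which counts as about the same. Next in line, in electronic energy in the gas phase, the change from B3LYP-D3(BJ)/def2-SVP to PBE0-D3(BJ)/def2-TZVP//B3LYP-D3(BJ)/def2-SVP raises the barrier, counted from the minimum at the reactant end of the path, by 1.3 kcal/mol. Finally, in electronic energy in the gas phase, the change from B3LYP-D3(BJ)/def2-SVP to M06-2X/6-311+G(d,p)//B3LYP-D3(BJ)/def2-SVP raises the barrier, counted from the minimum at the reactant end of the path, by 4.0 kcal/mol.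

Where does the step lead? The closure shows a reaction energy of -19.9 kcal/mol in electronic energy between the minima at the two ends of the path at B3LYP-D3(BJ)/def2-SVP in the gas phase. It also shows a reaction energy of -24.7 kcal/mol in electronic energy between the minima at the two ends of the path at ωB97M-V/def2-TZVP//B3LYP-D3(BJ)/def2-SVP in the gas phase. The blind forecast of -24.0 kcal/mol for the reaction energy in electronic energy between the minima at the two ends of the path at ωB97M-V/def2-TZVP//B3LYP-D3(BJ)/def2-SVP in the gas phase lies 0.7 kcal/mol over the calculated value and counts as a hit.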